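Start with the groups as drawn: `[H]/[N:6]=[CH:4]\O.C=[C:1]1C[CH:5]1[NH2:3]>>[H]/[N:3]=[CH:5]\C[C:1](=C)[CH:4](O)[NH2:6]`. The first molecule is small. C4 carries a hydroxyl group and one hydrogen, and it is double-bonded to N6, which has a hydrogen of its own. The second molecule is built on a three-membered ring, and two of its ring atoms matter here. C1 carries the exocyclic methylene. C5 is bonded to C1 and carries the amino group, with N3 and H3 on it. The third ring atom is a plain methylene carbon that joins C1 and C5 on the other side.

Now the bookkeeping. Two bonds form: C4-C1 forms and joins the two molecules, and N6-H3 forms and puts the hydrogen on N6. Two bonds break: C1-C5 breaks and the ring opens, and N3-H3 breaks and the hydrogen leaves N3. C5-N3 rises to a double bond and C4-N6 drops to a single bond. The reacting atoms form a ring of six atoms at the transition state: C1, C4, N6, H3, N3 and C5. The exocyclic methylene stays on C1 and the hydroxyl group stays on C4. What comes out is one open chain, `[H]/N=C\CC(=C)C(N)O`, with the new imine at one end and, at the other, a carbon carrying the hydroxyl and a new amino group.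

Before any number, here is what one would expect from the drawing alone. The forecaster pictured a cyclic transfer of the ene type, with the ring bond C1-C5 doing the job a carbon-carbon double bond would normally do. The forecaster reasoned that the N-H bond of the amine would be a reluctant hydrogen donor. It thought that the hydroxyl-bearing C4 would be a modest acceptor of a new carbon bond. Both should hold the barrier up. The weak ring bond should pull it down, and the forecaster reasoned that the methylene on C1 would help too. The forecaster concluded with a single figure for the barrier above the complex of the two partners. It reasoned that the six-atom loop would need to be nearly assembled at the top. That should put the transition state around the middle of the bond changes. It expected C1-C5 to lengthen and the lone pair on N3 to start feeding the forming imine, with C4-C1 coming as the later event. It also expected all these motions to pass through a single saddle, so the path should run in one stage.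

Now to the path. Unless something else is named, an energy here is an electronic energy at B3LYP-D3(BJ)/def2-SVP in the gas phase, and a barrier is counted from the complex of the two partners. The bond orders are of Wiberg's kind, in the IAO basis and the charges are IAO charges. The things to watch are the four bonds made and lost, and the first look comes close to the reactant end. 2% into the stretch of the path in which the bonds change, the electronic energy at B3LYP-D3(BJ)/def2-SVP in the gas phase stands at 17.1 kcal/mol above the complex of the two partners; C4-C1 is 2.79 Å long (bond order 0.02), N6-H3 is 1.86 Å long (0.08), C1-C5 is 1.63 Å long (0.86), N3-H3 is 1.02 Å long (0.83). The next stop is the top of the climb, with the same four bonds in view. 39% into that stretch the energy stands at 43.0 kcal/mol; C4-C1 is 2.49 Å long (bond order 0.28), N6-H3 is 1.29 Å long (0.44), C1-C5 is 2.04 Å long (0.36), N3-H3 is 1.27 Å long (0.46). At 39% of that stretch the path is not yet at its end: the energy there lies 72.5 kcal/mol above the minimum at the product end of the path. The calculation gives a -29.5 kcal/mol reaction energy in electronic energy between the minima at the two ends of the path at B3LYP-D3(BJ)/def2-SVP in the gas phase.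

How high is the top of the climb? The transition state stands at a 43.0 kcal/mol barrier in electronic energy above the complex of the two partners at B3LYP-D3(BJ)/def2-SVP in the gas phase. A second method on the same geometry puts it at a 50.4 kcal/mol barrier in electronic energy above the complex of the two partners at ωB97M-V/def2-TZVP//B3LYP-D3(BJ)/def2-SVP in the gas phase. As for the height of the climb, the blind forecast of 28.0 kcal/mol for the barrier in electronic energy above the complex of the two partners at B3LYP-D3(BJ)/def2-SVP in the gas phase was 15.0 kcal/mol too low.

Where does that top lie, and do the bonds go one after the other? The transition state lies at 39% of the stretch of the path in which the bonds change. The blind forecast that the transition state would be central holds: judged by how far the bond changes have come, the transition state is central. To compare the bonds, take the place on the path where each one is halfway through its change. C1-C5 is half changed at 33% of the stretch of the path in which the bonds change, and N3-H3 is half changed at 39% of that stretch. N6-H3 is half changed at 40% of that stretch, and C4-C1 is half changed at 50% of that stretch. The transition state itself gives two more readings. At the transition state, C4-C1 is less advanced than C1-C5, and N3-H3 and N6-H3 are about equally far along at the transition state. On the sequence of the ring bond and the new carbon bond, the blind forecast that C1-C5 would change before C4-C1 along the path has the numbers leaning its way: they put C1-C5 ahead, though not by enough on every measure for a firm call. The forecast that the path would run in one stage holds: the path has a single stage.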